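What does the barrier of `C[C:4]1=[C:2](c2cccnc2)[CH2:9][CH:5]=[CH:3][CH2:10]1>>C[c:4]1[c:2](-c2cccnc2)[cH:9][cH:5][cH:3][cH:10]1.[H][H]` come to in two kinds of calculation, and what is there to allow for on a next step of its class?

Let us begin with the bonds: H9-H10 has to form, while H9-C9 and C10-H10 have to break. As drawn, from left to right, this step is a loss of dihydrogen from a cyclohexa-1,4-diene to an arene. Now look at the reactant. Its six-membered carbon ring carries two double bonds, C2-C4 and C3-C5, and two methylene carbons, C9 and C10, stand between them. C9 is bonded to C2 and C5, and C10 is bonded to C4 and C3, which places the two methylene carbons opposite each other across the ring. H9 sits on C9 and H10 on C10, and each of these carbons bears one further hydrogen. C4 bears the methyl group. C2 bears a pyridine ring, attached through a carbon one atom removed from the ring nitrogen. C3 and C5 each bear one hydrogen. What is new in the product is a benzene ring over all six carbons, with C9 and C10 each bearing a single hydrogen, beside free dihydrogen.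

Barriers from the reactant at its lowest located minimum, in electronic energy, in the gas phase, on geometries optimised at B3LYP-D3(BJ)/def2-SVP. Between B3LYP/def2-SVP and B3LYP-D3(BJ)/def2-SVP this step's barrier moves by -2.4 kcal/mol: from 47.6 kcal/mol to 45.2 kcal/mol. The class's own record, 100 steps computed alike: a median move of -2.3 kcal/mol, eight of ten from -2.5 kcal/mol to -1.9 kcal/mol: this step lies inside that span. A next step of this class computed alike: its barrier at B3LYP/def2-SVP plus the class's median, give or take 0.4 kcal/mol, is what to expect at B3LYP-D3(BJ)/def2-SVP: it held in eight of ten or more of these steps. With nothing added this step's barrier at B3LYP/def2-SVP lies 2.4 kcal/mol from the one at B3LYP-D3(BJ)/def2-SVP; the class's median brings it to 45.3 kcal/mol, which is 0.1 kcal/mol off: within the allowance. This step is itself among the 100 steps counted.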